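We start with the ring of atoms in which the bonds change, and to see it we write the step out in full: `CC/[CH:8]=[N+:3](/C)[O-:1].COB(OC)[C:4]#[CH:2]>>CC[C@@H:8]1[N:3](C)[O:1][C:4](B(OC)OC)=[CH:2]1`. At the saddle point the reacting atoms O1, N3, C8, C2 and C4 form a ring of five atoms. Let us walk through the left-hand side. In the first molecule, C8 carries an ethyl group and a hydrogen and is double-bonded to N3; N3 carries a methyl group and a formal positive charge, and O1 carries a formal negative charge. In the second molecule, C2 and C4 are joined by a triple bond; C2 is the terminal carbon, and C4 carries the boron atom with its two methoxy groups. As drawn, from left to right, this step is a 1,3-dipolar cycloaddition of a nitrone to an alkyne.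

Two bonds form, C8-C2 and O1-C4. C8-N3 drops to a single bond, and C2-C4 is a double bond in the product, with the boron group still on C4.

The saddle point and the minima on both sides are optimised at B3LYP-D3(BJ)/def2-SVP; ωB97M-V/def2-TZVP and ωB97X-D/6-311+G(d,p) are single points on those geometries. So what does this saddle point cost at each level? And how far does each single point lie from the level of the geometry, and in which direction? Energies are given in electronic energy at B3LYP-D3(BJ)/def2-SVP in the gas phase and a barrier is counted from the separated molecules, unless something else is named. The level of the geometry puts the saddle point at a 3.5 kcal/mol barrier above the separated molecules, in electronic energy at B3LYP-D3(BJ)/def2-SVP in the gas phase. Taking the same structures, the calculation gives a 9.8 kcal/mol barrier above the separated molecules, in electronic energy at ωB97M-V/def2-TZVP//B3LYP-D3(BJ)/def2-SVP in the gas phase. The remaining level brings a 10.1 kcal/mol barrier above the separated molecules, in electronic energy at ωB97X-D/6-311+G(d,p)//B3LYP-D3(BJ)/def2-SVP in the gas phase.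

Now we look at the two ends of the step, the starting molecules and the product, in the same order of levels. The level of the geometry has a -44.9 kcal/mol reaction energy between the separate, relaxed molecules of the two sides, in electronic energy at B3LYP-D3(BJ)/def2-SVP in the gas phase. Next on the board we write a -44.6 kcal/mol reaction energy between the separate, relaxed molecules of the two sides, in electronic energy at ωB97M-V/def2-TZVP//B3LYP-D3(BJ)/def2-SVP in the gas phase. Beneath it goes a -43.2 kcal/mol reaction energy between the separate, relaxed molecules of the two sides, in electronic energy at ωB97X-D/6-311+G(d,p)//B3LYP-D3(BJ)/def2-SVP in the gas phase.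

Back to the saddle point, where we set each single point against the level of the geometry. From B3LYP-D3(BJ)/def2-SVP to ωB97M-V/def2-TZVP//B3LYP-D3(BJ)/def2-SVP the barrier, counted from the separated molecules, rises by 6.3 kcal/mol; both barriers are in electronic energy in the gas phase. For the remaining level, from B3LYP-D3(BJ)/def2-SVP to ωB97X-D/6-311+G(d,p)//B3LYP-D3(BJ)/def2-SVP the barrier, counted from the separated molecules, rises by 6.6 kcal/mol; both barriers are in electronic energy in the gas phase.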